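The bonds to watch in `C(COc1cc(ccc1OC)C(N(C[CH:1]=[CH2:5])c1[c:4]cc(Cc2cc(ccc2)C(F)(F)F)s1)=O)O>>N1(c2sc(c[c:4]2[CH2:5][CH:1]C1)Cc1cccc(c1)C(F)(F)F)C(c1ccc(c(c1)OCCO)OC)=O` are C5-C4 and C5-C1. C5-C4 forms, and C5-C1 becomes single. As drawn, no bond breaks.

The change drawn is a closure of a six-membered ring by an aryl radical onto an allyl group.

What sits on the reacting atoms? C4 is the carbon of the thiophene ring that carries the unpaired electron in the reactant. One neighbour of C4 is the ring carbon bearing the amide nitrogen. The other is a ring carbon with one hydrogen, and beyond it stands the ring carbon with the benzyl group and its trifluoromethyl substituent. The amide nitrogen holds the allyl group, in which a methylene joins the nitrogen to C1, and C5 is the terminal carbon.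

What does the new bond change in the drawing? It ties the allyl terminus to the thiophene ring, so a new ring appears, fused to the thiophene. C1 carries the unpaired electron in the product.

How close have C4 and C5 come at the transition state? The computed structure shows a C5-C4 separation of 2.33 Å in the transition state, beside C5-C4 of length 1.50 Å at the path's end.

And the alkene bond, how much has it stretched there? Across the three structures there are C5-C1 measuring 1.32 Å at the reactant end, C5-C1 measuring 1.35 Å at the transition state and C5-C1 measuring 1.49 Å at the path's product end.

How high is the saddle point, and where does the step finish? For the energies, the zero is the minimum at the start of the path, in gas-phase electronic energy. A neural network potential named OrbMol v2 provided both geometries and energies. The reactant faces a 5.0 kcal/mol barrier. This step has a -40.4 kcal/mol reaction energy from the first minimum to the last. A single starting conformer underlies the barrier. The potential was fitted to ωB97M-V/def2-TZVPD.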